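The bonds to be made and broken are read off the labelled atoms of `CO/[C:2](=[N:5]\C)[N-:7][N+:8]#[C:1]C(F)F>>CO[c:2]1[n:5](C)[c:1](C(F)F)[n:8][n:7]1`. As drawn, from left to right, this step is a ring closure of an N-imidoyl nitrile imine to a 4H-1,2,4-triazole. The reactant is an open chain that runs C1, N8, N7, C2, N5. C2 carries a methoxy group and is joined to N7 by a single bond and to N5 by a double bond. N5 carries a methyl group. N7 bears the formal negative charge and N8 the formal positive charge. N8 is triply bonded to C1, which carries the difluoromethyl group. One new bond is needed: C1-N5 forms between the two ends of the chain, and no bond breaks. A five-membered ring of C2, N5, C1, N8 and N7 closes in this way. In a Kekulé drawing of the product, C2-N5 drops to a single bond, N7-C2 rises to a double bond, and C1-N8 is a double bond where the reactant has a triple bond. N5 then has three single bonds, to C2, to C1 and to its methyl group, and the product bears no formal charges. A barrier is counted from the reactant at its lowest located minimum; a solvent model enters by single points alone, on the geometries optimised in the gas phase; the barriers told here are electronic energies, all at B3LYP-D3(BJ)/def2-SVP. For this step a barrier of 6.2 kcal/mol in the gas phase stands beside one of 6.9 kcal/mol in a conductor-like polarizable continuum model of toluene; the shift with the change of medium is +0.7 kcal/mol. With 44 steps of this class counted, eight of ten shifts lie from +0.2 kcal/mol to +0.8 kcal/mol, around a median of +0.5 kcal/mol; this step, itself counted, lies within that span. For a further step that belongs to this class, the barrier in the gas phase plus 0.5 kcal/mol serves as the estimate of the one in the conductor-like model of toluene, in most cases within 0.3 kcal/mol, the farthest that the span runs from its median; the margin speaks of the shift alone and leaves open whether the continuum model is right; the margin of this class is larger than half of its median shift (0.3 kcal/mol against 0.5 kcal/mol): in eight of ten counted steps the barrier shifts the same way, by +0.2 kcal/mol at one end and +0.8 kcal/mol at the other. This step's barrier by the rule is 6.2 kcal/mol plus 0.5 kcal/mol, which is 6.7 kcal/mol, beside 6.9 kcal/mol computed in the conductor-like model of toluene, and that leaves 0.2 kcal/mol, inside the margin; had nothing been added, 0.7 kcal/mol would lie between the two.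

How often such an estimate holds was counted on some computed cases of the class; for further cases it may hold less often.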